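Question: what stands on each side of this step, and which bonds between the labelled atoms are gone or new on the product side?

A methyl group and an acetoxy group sit on the ring carbon of the reactant `CC(=O)[O:2][C@:9]1(C)[N:8]=[N:6]1`, a three-membered ring of one carbon and two nitrogens, with a double bond between the nitrogens. The acetoxy group is attached through its ester oxygen O2, which stands next to the reacting carbon C9. The product side holds `CC(=O)[O:2][C:9]C`, in which C9 is the carbene carbon, and dinitrogen, `[N:8]#[N:6]`. The step drawn here, read from left to right, is a loss of dinitrogen from a diazirine to a carbene.

C9-N8 and C9-N6 are both lost, and the ring is gone with them. N8 and N6 are the two atoms of the dinitrogen; N8-N6 is drawn double in the reactant and triple in the product. The product side has no new bond between atoms that are apart in the reactant. C9 has four neighbours as drawn in the reactant and two in the carbene.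

Both reaction energies are taken between the separate, relaxed molecules of the two sides, the reactant side's energy being taken off the product side's; in this class one molecule becomes two; a single level serves throughout, B3LYP-D3(BJ)/def2-SVP in the gas phase, for geometries and harmonic frequencies too; 298.15 K, every species an ideal gas at 1 atm. This step has an electronic reaction energy of 14.3 kcal/mol; in free energy it stands at -0.1 kcal/mol: a correction of -14.4 kcal/mol. The entropy term alone comes to -11.3 kcal/mol: two molecules move and turn freely where one did, and what was vibration is now free motion; the remaining -3.1 kcal/mol of the correction comes from zero-point energy and thermal enthalpy. Over all 8,144 computed steps in which one molecule becomes two, whatever their class, none larger than 24 non-hydrogen atoms, -15.1 kcal/mol is the median correction, and from -17.1 kcal/mol to -13.3 kcal/mol lie four in five; where no class is known, take 15.1 kcal/mol off the electronic reaction energy and keep a margin of 2.0 kcal/mol. The margin is too narrow for some kinds of splitting, though, which take off about 18 kcal/mol. Among 107 counted steps of this class the median correction is -14.3 kcal/mol; -14.8 kcal/mol to -12.9 kcal/mol holds four in five; this step lies inside that range. To estimate the reaction energy in free energy of a further step of this class, take 14.3 kcal/mol off its electronic reaction energy and allow 1.4 kcal/mol (how far that range reaches from its median); the margins told here describe the correction's spread, not the reaction energy's accuracy. The coarser rule, worked on this step, gives -0.8 kcal/mol where the calculation has -0.1 kcal/mol: 0.7 kcal/mol apart, inside the coarser rule's margin of 2.0 kcal/mol. By the class's median, 14.3 kcal/mol less 14.3 kcal/mol, the estimate for this step is 0.0 kcal/mol: a gap of 0.1 kcal/mol to the computed -0.1 kcal/mol, inside the class's margin of 1.4 kcal/mol; on this step the class's rule is the closer of the two.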